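`C[N+:4](C)([O-:9])[CH2:7]/[CH:3]=[CH:5]/CC#N`

C5-O9 is the bond to make and C7-N4 the bond to break, in `C[N+:4](C)([O-:9])[CH2:7]/[CH:3]=[CH:5]/CC#N>>C[N:4](C)[O:9][C@@H:5](CC#N)[CH:3]=[CH2:7]`. The step drawn here, read from left to right, is a [2,3]-Meisenheimer rearrangement of an allylic amine oxide.

The reactant `C[N+:4](C)([O-:9])[CH2:7]/[CH:3]=[CH:5]/CC#N` is a neutral molecule with two formal charges: plus on N4 and minus on O9. The allylic chain is attached to N4 through the methylene carbon C7. C7 is bonded to C3, and C3 is joined by a trans double bond to C5, which carries a cyanomethyl group. The product `[CH2:7]=[CH:3][C@H:5](CC#N)[O:9][N:4](C)C` is a neutral hydroxylamine ether with no formal charges. On the product side, C5-O9 is the new bond: the oxygen that carried the minus charge is attached to the carbon bearing the cyanomethyl group. C7-N4 is lost, and with it N4 gives up its plus charge. C5-C3 drops to a single bond, and C3-C7 rises to a double bond, which makes C7 the methylene end of a vinyl group on C5. C5 begins as an alkene carbon and ends as a stereocentre, with hydrogen, O9, the vinyl group and the cyanomethyl group around it, and the product is drawn as one enantiomer.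

Everything here is at B3LYP-D3(BJ)/def2-SVP in the gas phase, the geometries and harmonic frequencies too; in this class one molecule becomes another; both reaction energies are taken between the reactant and the product, each at its lowest located minimum, the reactant side's energy being taken off the product side's. For this step the calculation gives a reaction energy of -16.8 kcal/mol in electronic energy and of -17.6 kcal/mol with zero-point energy: its correction is -0.8 kcal/mol. With the count of molecules unchanged no vibration is won from free motion or lost to it; each vibration holds zero-point energy even at absolute zero, and the correction comes from how stiff the vibrations are on either side. Across all classes, over 17,607 computed steps in which one molecule becomes another (none larger than 26 non-hydrogen atoms), the corrections centre on a median of 0.0 kcal/mol, with four in five between -0.9 kcal/mol and +1.9 kcal/mol; for a step whose class is not counted, that gives the rule by the count of molecules: the electronic reaction energy as it stands, margin 1.9 kcal/mol. Counting this class alone, 91 steps give a median correction of -0.6 kcal/mol, four in five between -1.0 kcal/mol and -0.1 kcal/mol; this step lies inside that range. The class's own rule puts the reaction energy with zero-point energy of a further step of the class at its electronic reaction energy less 0.6 kcal/mol, margin 0.5 kcal/mol (how far that range reaches from its median: at least four in five of the counted steps stay within that margin); neither margin says how accurate a reaction energy is at this level: each measures the spread of the correction; a class whose margin is over half of its median (0.5 kcal/mol on 0.6 kcal/mol) settles the correction's sign in four cases of five and leaves its size between -1.0 kcal/mol and -0.1 kcal/mol: the sign carries over, the amount does not. This step by the count of molecules: -16.8 kcal/mol unchanged, against -17.6 kcal/mol from the calculation, a gap of 0.8 kcal/mol, inside the count's margin of 1.9 kcal/mol. Worked with the class's median, -16.8 kcal/mol less 0.6 kcal/mol comes to -17.4 kcal/mol, which lies 0.2 kcal/mol from the computed -17.6 kcal/mol, inside the class's margin of 0.5 kcal/mol; of the two the class's rule lands nearer.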